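The forecaster thought at once of an aromatic Claisen rearrangement, a six-membered shift that would carry the allyl group from the ether oxygen to the ring carbon beside it.

The structures as drawn fix the atoms involved. In the reactant `[CH2:7]=[CH:1][CH2:11][O:2][c:6]1cc[c:5](-c2ccc(F)cc2)[cH:8][cH:4]1`, O2 joins the ring carbon C6 to C11, the methylene end of the allyl group, and C7 is the other terminal carbon of that group, reached through C1. C4 is the ring carbon beside C6, C8 stands next to C4, and C5, which carries the fluorophenyl ring, lies opposite C6 in the six-membered ring. On the way to the cyclohexadienone `[CH2:11]=[CH:1][CH2:7][C@@H:4]1[CH:8]=[C:5](c2ccc(F)cc2)C=C[C:6]1=[O:2]`, O2-C11 breaks and C4-C7 forms. C6-O2, C11-C1 and C8-C5 each rise to a double bond, and C4-C6, C1-C7 and C4-C8 each drop to a single bond. The transition state on this path is a boat, with C4, C6, O2, C11, C1 and C7 in its ring of six atoms.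

The forecaster reasoned that the ring must give up its aromatic character in this step. That loss should push the barrier above that of an aliphatic allyl vinyl ether. The forecaster argued that a boat should also cost more than a chair would. It concluded that these two costs would set the height of the barrier. The forecaster expected O2-C11 to be strongly stretched at the transition state. C4-C7 was expected to be slightly longer, since carbon-carbon bond formation onto a ring carbon should lag a little. The forecaster judged that bond breaking should be advanced and that the new bond should be forming appreciably. It concluded that the transition state would be central.

As for the energies, the level is PBE0-D3(BJ)/def2-SVP//B3LYP-D3(BJ)/def2-SVP in the gas phase and the energies are given in electronic energy, unless something else is named; a barrier is counted from the reactant at its lowest located minimum. Overall the rearrangement comes with a reaction energy in electronic energy between the separate, relaxed molecules of the two sides at PBE0-D3(BJ)/def2-SVP//B3LYP-D3(BJ)/def2-SVP in the gas phase that comes to 10.9 kcal/mol. The climb to the boat transition state comes out as a barrier of 42.3 kcal/mol in electronic energy above the reactant at its lowest located minimum at PBE0-D3(BJ)/def2-SVP//B3LYP-D3(BJ)/def2-SVP in the gas phase. The blind forecast of 36.0 kcal/mol for the barrier in electronic energy above the reactant at its lowest located minimum at PBE0-D3(BJ)/def2-SVP//B3LYP-D3(BJ)/def2-SVP in the gas phase came out 6.3 kcal/mol too low.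

The geometry comes next. The bond to be broken starts from an O2-C11 distance of 1.42 Å at the reactant end of the path, and the optimised transition state shows an O2-C11 distance of 2.24 Å at the transition state. The forecast of 2.20 Å for O2-C11 came out 0.04 Å too short, which counts as a hit. For the new bond the path closes with a C4-C7 distance of 1.57 Å at the product end of the path, and the transition state holds a C4-C7 distance of 2.28 Å at the transition state. The forecast of 2.25 Å for C4-C7 came out 0.03 Å too short, which counts as a hit.

The electronic picture of that structure needs one convention: by bond order is meant the Wiberg bond order in the IAO basis, by charge the IAO charge, at B3LYP-D3(BJ)/def2-SVP. The two bonds of the shift appear as O2-C11 with a bond order of 0.23 at the transition state and C4-C7 with a bond order of 0.34. Within the ring of six stand C6-O2 with a bond order of 1.49, C4-C6 with a bond order of 1.16 and C11-C1 with a bond order of 1.55, and the allyl group also has C1-C7 with a bond order of 1.42. Beyond that ring the calculation has C4-C8 with a bond order of 1.30 and C8-C5 with a bond order of 1.50.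

The charges can be set side by side for each atom. The ether oxygen has O2 with a charge of -0.33 e at the reactant end of the path and O2 with a charge of -0.46 e at the transition state. The methylene end of the allyl group has C11 with a charge of -0.04 e at the reactant end of the path and C11 with a charge of -0.16 e at the transition state. The ring end of the new bond has C4 with a charge of -0.20 e at the reactant end of the path and C4 with a charge of -0.16 e at the transition state. Its allyl end has C7 with a charge of -0.29 e at the reactant end of the path and C7 with a charge of -0.20 e at the transition state.

What remains is the position of the transition state along the path. O2-C11 has covered 76% of the way to its product bond order, and C4-C7 has covered 35% of the way to its product bond order. The two forming and breaking bonds have made 56% of their change in bond order on average. The blind forecast that the transition state would be central holds: this is a central transition state.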